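On the board we have an enol whose alkene carbon also carries a methyl group and a ketone, and that ketone is joined directly to a carboxylic acid group. In the product the acid group sits on the carbon that bears the hydroxyl group, and a ketene stands where the ketone was: `C/[C:7]([C:9](=[O:3])[C:1](=O)O)=[CH:4]\O>>C[C:7](=[C:9]=[O:3])[C@H:4](O)[C:1](=O)O`. One bond forms, C1-C4, and one breaks, C1-C9.

The Wiberg bond orders (IAO basis, at B3LYP-D3(BJ)/def2-SVP) of the bonds that change, each at the reactant end of the path, at the transition state and at the product end: C1-C4 0.00, 0.35, 0.93; C1-C9 0.89, 0.36, 0.00; C9-C7 1.14, 1.45, 1.66; C9-O3 1.70, 1.85, 2.06; C7-C4 1.60, 1.17, 0.95.

The acid carbon C1 leaves the ketone carbon C9 and arrives at the hydroxyl-bearing carbon C4, and in the calculation at the transition state C1-C9, which breaks, has gone through 59% of its change in bond order, the most among the bonds that form or break, and C1-C4, which forms, through 37%, the least. A synchronicity of 1 would mean that the bonds that form or break (C1-C4 and C1-C9) have all gone through the same share of their change in bond order at the transition state; it is 0.77, and the bonds that only change their order are not counted in it. In the mode that belongs to the single imaginary frequency of 767i cm-1 at the transition state, C1-C9 has the largest share of the stretching of the two forming and breaking bonds: 69%.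

Again reactant end, transition state, product end of the path: the labelled atoms' IAO charges, at B3LYP-D3(BJ)/def2-SVP, in e: C1 0.48, 0.36, 0.50; C9 0.27, 0.33, 0.42; C7 -0.09, -0.17, -0.23; C4 0.11, 0.16, 0.06; O3 -0.42, -0.33, -0.26.

C1 is the carbon of the carboxylic acid group, bonded to its two oxygens throughout and to one further carbon on each side of the arrow; for this migrating carbon we see that C1 is more negative at the transition state than at either end of the path: by 0.12 e than at the reactant end, by 0.14 e than at the product end. The Wiberg orders of an atom's own changing bonds, summed at the reactant end of the path, then at the transition state, then at the product end: C1 (C1-C4 and C1-C9): 0.89, 0.71, 0.93, with its lowest value at the transition state. Of every 100 labelled atoms, in the steps computed for this set as this one was, that have two or more changing bonds and are more negative at the transition state than at either end of the path, the sum of these bonds' orders is lowest at the transition state, by 0.10 or more against both ends, in 95, neither lowest nor highest by that much in 5, and highest in 0; C1 is one of the 95 with the lowest sum at the transition state.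

For this passage of the acid group from the ketone carbon to the enol carbon, the computed path shows a 76.7 kcal/mol barrier in electronic energy above the minimum at the reactant end of the path at ωB97M-V/def2-TZVP//B3LYP-D3(BJ)/def2-SVP in the gas phase.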